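The case under discussion is drawn as `C[C:8]#[N+:4][CH-:7][C:3](C1CC1)=[C:5](C)[CH3:6]>>C/[CH:8]=[N:4]/[CH:7]=[C:3](/C1CC1)[C:5](C)=[CH2:6]`. C8 carries a methyl group and is triply bonded to N4, which bears the formal positive charge. Its neighbour C7 bears the formal negative charge and one hydrogen. C3 carries a cyclopropyl ring and is doubly bonded to C5, and C5 carries two methyl groups, one of which is C6 with H6 on it. The step drawn here, read from left to right, is a [1,6] shift of hydrogen from a methyl group, cis to the dipole on the far carbon of the vinyl group, to the nitrile carbon of a C-vinyl nitrile ylide, giving a 2-azatriene. The drawing requires that H6-C6 breaks and H6-C8 forms. C6-C5 rises to a double bond, C3-C7 rises to a double bond, C5-C3 drops to a single bond, and C8-N4 drops to a double bond.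

Two questions are open. How high is the barrier to this transfer of H6, and how far does that number differ from one level of theory to another? The saddle point and the minima on both sides were optimised at B3LYP-D3(BJ)/def2-SVP in the gas phase, and every other level considered here is a single point on those geometries. Throughout, energies are given in electronic energy at B3LYP-D3(BJ)/def2-SVP in the gas phase and a barrier is counted from the reactant at its lowest located minimum, unless something else is named. The calculation at the level of the geometries gives a barrier that comes to 11.9 kcal/mol above the reactant at its lowest located minimum, in electronic energy at B3LYP-D3(BJ)/def2-SVP in the gas phase. For the step as a whole, the same level yields a reaction energy of -23.0 kcal/mol between the reactant and the product, each at its lowest located minimum, in electronic energy at B3LYP-D3(BJ)/def2-SVP in the gas phase.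

The review of the other levels begins with the functional of the optimisation and a change of basis set. The first such single point brings a barrier that comes to 12.1 kcal/mol above the reactant at its lowest located minimum, in electronic energy at B3LYP-D3(BJ)/6-31G(d)//B3LYP-D3(BJ)/def2-SVP in the gas phase. Its counterpart for the whole step is a reaction energy of -24.5 kcal/mol between the reactant and the product, each at its lowest located minimum, in electronic energy at B3LYP-D3(BJ)/6-31G(d)//B3LYP-D3(BJ)/def2-SVP in the gas phase. In electronic energy in the gas phase, the change from B3LYP-D3(BJ)/def2-SVP to B3LYP-D3(BJ)/6-31G(d)//B3LYP-D3(BJ)/def2-SVP moves the barrier, counted from the reactant at its lowest located minimum, by 0.2 kcal/mol: the two values count as about the same. A second basis set on that functional comes next, with a barrier that comes to 13.3 kcal/mol above the reactant at its lowest located minimum, in electronic energy at B3LYP-D3(BJ)/def2-TZVP//B3LYP-D3(BJ)/def2-SVP in the gas phase. Between the two ends of the step it places a reaction energy of -23.6 kcal/mol between the reactant and the product, each at its lowest located minimum, in electronic energy at B3LYP-D3(BJ)/def2-TZVP//B3LYP-D3(BJ)/def2-SVP in the gas phase. In electronic energy in the gas phase, the change from B3LYP-D3(BJ)/def2-SVP to B3LYP-D3(BJ)/def2-TZVP//B3LYP-D3(BJ)/def2-SVP raises the barrier, counted from the reactant at its lowest located minimum, by 1.4 kcal/mol.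

The functional is exchanged in the following single point, which returns a barrier that comes to 11.4 kcal/mol above the reactant at its lowest located minimum, in electronic energy at PBE0-D3(BJ)/def2-TZVP//B3LYP-D3(BJ)/def2-SVP in the gas phase. The two ends of the step then stand at a reaction energy of -23.7 kcal/mol between the reactant and the product, each at its lowest located minimum, in electronic energy at PBE0-D3(BJ)/def2-TZVP//B3LYP-D3(BJ)/def2-SVP in the gas phase. In electronic energy in the gas phase, the change from B3LYP-D3(BJ)/def2-SVP to PBE0-D3(BJ)/def2-TZVP//B3LYP-D3(BJ)/def2-SVP moves the barrier, counted from the reactant at its lowest located minimum, by 0.5 kcal/mol: the two values count as about the same.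

A third functional remains, taken with two basis sets. The first combination yields a barrier that comes to 12.6 kcal/mol above the reactant at its lowest located minimum, in electronic energy at ωB97X-D/def2-SVP//B3LYP-D3(BJ)/def2-SVP in the gas phase. Over the whole step it yields a reaction energy of -24.3 kcal/mol between the reactant and the product, each at its lowest located minimum, in electronic energy at ωB97X-D/def2-SVP//B3LYP-D3(BJ)/def2-SVP in the gas phase. In electronic energy in the gas phase, the change from B3LYP-D3(BJ)/def2-SVP to ωB97X-D/def2-SVP//B3LYP-D3(BJ)/def2-SVP moves the barrier, counted from the reactant at its lowest located minimum, by 0.7 kcal/mol: the two values count as about the same. The last combination brings a barrier that comes to 13.6 kcal/mol above the reactant at its lowest located minimum, in electronic energy at ωB97X-D/6-311+G(d,p)//B3LYP-D3(BJ)/def2-SVP in the gas phase. It closes the series with a reaction energy of -25.5 kcal/mol between the reactant and the product, each at its lowest located minimum, in electronic energy at ωB97X-D/6-311+G(d,p)//B3LYP-D3(BJ)/def2-SVP in the gas phase. In electronic energy in the gas phase, the change from B3LYP-D3(BJ)/def2-SVP to ωB97X-D/6-311+G(d,p)//B3LYP-D3(BJ)/def2-SVP raises the barrier, counted from the reactant at its lowest located minimum, by 1.7 kcal/mol.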